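The question is how high the barrier of this step lies and from which starting point that height is counted.

In `CC(C)/[CH:9]=[N+:6]1\CCC(=O)[N-:1]1.C[N:5]=[CH2:4]>>CC(C)[C@H:9]1[N:6]2CCC(=O)[N:1]2[CH2:4][N:5]1C`, two bonds have to be made: C9-N5 joins the carbon that carries the isopropyl group to the nitrogen that carries the methyl group, and N1-C4 joins the negatively charged nitrogen to the methylene end of the imine. C9-N6 drops to a single bond, and N5-C4 drops to a single bond. The step drawn here, read from left to right, is a 1,3-dipolar cycloaddition of an azomethine imine to an imine.

The dipole has a five-membered ring with a carbonyl group. Its middle atom N6 is bonded to C9 and to N1; N6 carries the positive formal charge and N1 the negative one. The imine carries its methyl group on N5. The product has two five-membered rings. The saddle point in question has the exo shape. How high does it lie? From which zero is its height read? How does the number move when the level and the medium change?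

Unless something else is named, an energy here is an electronic energy at ωB97M-V/def2-TZVP on geometries from B3LYP-D3(BJ)/def2-SVP in the gas phase and a barrier is counted from the separated molecules. Counted in that way, the step has a barrier that comes to 6.3 kcal/mol in electronic energy above the separated molecules at ωB97M-V/def2-TZVP//B3LYP-D3(BJ)/def2-SVP in the gas phase. That figure belongs to one starting point. The two partners also form a complex at the reactant end of the path, and this minimum is a starting point of its own. From it, the same saddle point carries a barrier that comes to 15.2 kcal/mol in electronic energy above the complex of the two partners at ωB97M-V/def2-TZVP//B3LYP-D3(BJ)/def2-SVP in the gas phase. How far apart do the two zeros lie at the level of the geometries? Counted from the complex of the two partners the barrier in electronic energy at B3LYP-D3(BJ)/def2-SVP in the gas phase is 11.3 kcal/mol higher than counted from the separated molecules. Keep basis-set superposition in mind: with a double-zeta basis, partners that sit close use each other's basis functions, so the complex and the saddle point both come out a few kcal/mol too low relative to the separated molecules.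

Now the level of theory, with the structures kept. Level after level on the same structures (the saddle point and the minima on both sides, from B3LYP-D3(BJ)/def2-SVP), the barrier in electronic energy above the separated molecules in the gas phase reads 3.4 kcal/mol at B3LYP-D3(BJ)/def2-SVP, 4.9 kcal/mol at M06-2X/6-311+G(d,p), 8.8 kcal/mol at ωB97X-D/def2-TZVP and 6.3 kcal/mol at ωB97M-V/def2-TZVP. Set against the level of the geometries, from B3LYP-D3(BJ)/def2-SVP to M06-2X/6-311+G(d,p)//B3LYP-D3(BJ)/def2-SVP the barrier, counted from the separated molecules, rises by 1.5 kcal/mol; both barriers are in electronic energy in the gas phase. On the same footing, from B3LYP-D3(BJ)/def2-SVP to ωB97X-D/def2-TZVP//B3LYP-D3(BJ)/def2-SVP the barrier, counted from the separated molecules, rises by 5.4 kcal/mol; both barriers are in electronic energy in the gas phase.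

The last thing varied is the medium, with two continuum models for each of two solvents. At B3LYP-D3(BJ)/def2-SVP, in electronic energy, a conductor-like polarizable continuum model of acetonitrile in place of the gas phase raises the barrier, counted from the separated molecules, by 6.4 kcal/mol. With the other model, at B3LYP-D3(BJ)/def2-SVP, in electronic energy, the SMD (solvation model based on density) continuum model of acetonitrile in place of the gas phase raises the barrier, counted from the separated molecules, by 5.3 kcal/mol. Turning to the second solvent, at B3LYP-D3(BJ)/def2-SVP, in electronic energy, a conductor-like polarizable continuum model of toluene in place of the gas phase raises the barrier, counted from the separated molecules, by 3.3 kcal/mol. For that solvent's other model, at B3LYP-D3(BJ)/def2-SVP, in electronic energy, the SMD (solvation model based on density) continuum model of toluene in place of the gas phase raises the barrier, counted from the separated molecules, by 2.3 kcal/mol.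

Where does the step lead? The step shows a -19.3 kcal/mol reaction energy in electronic energy between the minima at the two ends of the path at B3LYP-D3(BJ)/def2-SVP in the gas phase. The step has a -24.7 kcal/mol reaction energy in electronic energy between the minima at the two ends of the path at ωB97M-V/def2-TZVP//B3LYP-D3(BJ)/def2-SVP in the gas phase.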